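In `CS/[C:4](=[CH:1]/C)[O:2][B:3](C)C.[CH2:7]=[O:9]>>CS[C:4]([C@H:1](C)[CH2:7][O:9][B:3](C)C)=[O:2]`, the bonds to be made are C1-C7 and B3-O9, and the bond to be broken is O2-B3. The step drawn here, read from left to right, is an aldol addition of a boron enolate to an aldehyde over a ring of six in which boron passes from the enolate's oxygen to the aldehyde's.

The enolate is `C/[CH:1]=[C:4](\[O:2][B:3](C)C)SC`. Its C4 carries a methylthio group and O2, and a double bond joins it to C1. C1 carries one hydrogen and one methyl group, and that methyl group stands cis to O2 across the double bond. O2 is bonded to B3, and B3 bears two methyl groups. The aldehyde is `[CH2:7]=[O:9]`, formaldehyde: C7 carries two hydrogens and a double bond to O9. On the product side stands `CS[C:4](=[O:2])[C@H:1](C)[CH2:7][O:9][B:3](C)C`. C1-C4 drops to a single bond. C4-O2 rises to a double bond, which gives a thioester carbonyl at C4. O9-C7 drops to a single bond. C1 now has four different neighbours, namely hydrogen, a methyl group, C4 and C7, and the product is drawn with one defined configuration there. C7 is a methylene carbon between C1 and O9. O9 is bonded to B3, whose two methyl groups complete a dimethylboryl group on that oxygen.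

A reaction energy is the difference between the separate, relaxed molecules of the two sides; only the level of the energy changes: the geometries are those of B3LYP-D3(BJ)/def2-SVP; the comparison is of electronic energies in the gas phase. This step's reaction energy is -40.0 kcal/mol at B3LYP/def2-SVP and -45.6 kcal/mol at B3LYP-D3(BJ)/def2-SVP: a shift of -5.6 kcal/mol. Within the class, over 54 counted steps, the shift has a median of -5.6 kcal/mol, eight of ten from -7.0 kcal/mol to -2.9 kcal/mol; this step, one of those counted, lies inside that span. Given a further step of the class, the estimate of the reaction energy at B3LYP-D3(BJ)/def2-SVP is the value at B3LYP/def2-SVP less 5.6 kcal/mol, with a margin of 2.7 kcal/mol (how far the span above reaches from its median); the margin tells how well the one level can stand in for the other in this class, not how accurate either is. On this step -40.0 kcal/mol less 5.6 kcal/mol gives -45.6 kcal/mol, which is the value computed at B3LYP-D3(BJ)/def2-SVP to the tenth.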